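Which number deserves the name "the barrier" of the step `COC(=O)[C:7]1=[C:3](c2ccccc2F)[CH2:5][C:8](=O)[O:4][CH2:1]1>>COC(=O)[C:7]([C:3](c1ccccc1F)=[CH2:5])=[CH2:1].O=[C:8]=[O:4]`?

The answer starts from the structure of the reactant. The ring of `COC(=O)[C:7]1=[C:3](c2ccccc2F)[CH2:5][C:8](=O)[O:4][CH2:1]1` has six atoms. C7 carries the ester group and is double-bonded to C3, which carries the ortho-fluorophenyl group. Next to C3 stands C5, a methylene group, and C5 is bonded to the ring carbonyl carbon C8. C8 is bonded to the ring oxygen O4, and O4 is bonded to the second methylene group, C1, which is bonded to C7.

The drawn structures fix what must change. The C5-C8 bond breaks, and the C1-O4 bond breaks. C5-C3 rises to a double bond, as do C7-C1 and O4-C8, while C3-C7 drops to a single bond. What remains is the diene `C=C(C(=C)c1ccccc1F)C(=O)OC` and the molecule `O=C=O`. The step drawn here, read from left to right, is a retro-hetero-Diels-Alder loss of carbon dioxide from a 3,6-dihydro-2-pyranone to a diene.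

Four questions are open. How high is the saddle point above the reactant? What happens to that number when the kind of energy changes? What happens when the level of theory changes on the same geometries? What happens when a continuum medium is introduced?

Energies are given in electronic energy at ωB97M-V/def2-TZVP//B3LYP-D3(BJ)/def2-SVP in the gas phase, unless something else is named, and a barrier is counted from the reactant at its lowest located minimum. For this step the calculation finds a barrier in electronic energy above the reactant at its lowest located minimum at ωB97M-V/def2-TZVP//B3LYP-D3(BJ)/def2-SVP in the gas phase that comes to 44.7 kcal/mol.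

Now the kind of energy. Zero-point energy enters at once, and the step has a barrier in electronic energy with zero-point energy above the reactant at its lowest located minimum at ωB97M-V/def2-TZVP//B3LYP-D3(BJ)/def2-SVP in the gas phase that comes to 42.3 kcal/mol. Enthalpy comes next, with a barrier in enthalpy above the reactant at its lowest located minimum at ωB97M-V/def2-TZVP//B3LYP-D3(BJ)/def2-SVP in the gas phase that comes to 42.4 kcal/mol. Free energy brings a barrier in free energy (harmonic, 1 atm) above the reactant at its lowest located minimum at ωB97M-V/def2-TZVP//B3LYP-D3(BJ)/def2-SVP in the gas phase that comes to 42.3 kcal/mol. The treatment of the low modes is a further choice, and it brings a barrier in free energy (low modes after Grimme, 1 atm) above the reactant at its lowest located minimum at ωB97M-V/def2-TZVP//B3LYP-D3(BJ)/def2-SVP in the gas phase that comes to 42.3 kcal/mol.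

The standard state of a dissolved species is the reference concentration at which its free energy is quoted. Under that choice the step has a barrier in free energy (harmonic, 1 M) above the reactant at its lowest located minimum at ωB97M-V/def2-TZVP//B3LYP-D3(BJ)/def2-SVP in the gas phase that comes to 42.3 kcal/mol. With both choices combined, the calculation arrives at a barrier in free energy (low modes after Grimme, 1 M) above the reactant at its lowest located minimum at ωB97M-V/def2-TZVP//B3LYP-D3(BJ)/def2-SVP in the gas phase that comes to 42.3 kcal/mol. At the level of the geometry itself, going from electronic energy to free energy (harmonic, 1 atm) at B3LYP-D3(BJ)/def2-SVP in the gas phase lowers the barrier, counted from the reactant at its lowest located minimum, by 2.4 kcal/mol.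

Now the level of theory. With the saddle point and the minima on both sides kept as optimised at B3LYP-D3(BJ)/def2-SVP, the barrier in electronic energy above the reactant at its lowest located minimum in the gas phase comes to 38.8 kcal/mol at B3LYP-D3(BJ)/def2-SVP, 45.9 kcal/mol at M06-2X/def2-TZVP, 47.0 kcal/mol at ωB97X-D/def2-SVP, 44.1 kcal/mol at ωB97X-D/def2-TZVP and 44.7 kcal/mol at ωB97M-V/def2-TZVP. The shifts against the level of the geometry run through the same list. In electronic energy in the gas phase, the change from B3LYP-D3(BJ)/def2-SVP to M06-2X/def2-TZVP//B3LYP-D3(BJ)/def2-SVP raises the barrier, counted from the reactant at its lowest located minimum, by 7.1 kcal/mol. In electronic energy in the gas phase, the change from B3LYP-D3(BJ)/def2-SVP to ωB97X-D/def2-SVP//B3LYP-D3(BJ)/def2-SVP raises the barrier, counted from the reactant at its lowest located minimum, by 8.1 kcal/mol. In electronic energy in the gas phase, the change from B3LYP-D3(BJ)/def2-SVP to ωB97X-D/def2-TZVP//B3LYP-D3(BJ)/def2-SVP raises the barrier, counted from the reactant at its lowest located minimum, by 5.3 kcal/mol.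

Last comes the medium. For one solvent, going from the gas phase to a conductor-like polarizable continuum model of acetonitrile at B3LYP-D3(BJ)/def2-SVP, in electronic energy, moves the barrier, counted from the reactant at its lowest located minimum, by 0.9 kcal/mol, which counts as about the same, and going from the gas phase to the SMD (solvation model based on density) continuum model of acetonitrile at B3LYP-D3(BJ)/def2-SVP, in electronic energy, moves the barrier, counted from the reactant at its lowest located minimum, by 0.1 kcal/mol, which counts as about the same. For the other, going from the gas phase to a conductor-like polarizable continuum model of toluene at B3LYP-D3(BJ)/def2-SVP, in electronic energy, moves the barrier, counted from the reactant at its lowest located minimum, by 0.4 kcal/mol, which counts as about the same, and going from the gas phase to the SMD (solvation model based on density) continuum model of toluene at B3LYP-D3(BJ)/def2-SVP, in electronic energy, moves the barrier, counted from the reactant at its lowest located minimum, by 0.5 kcal/mol, which counts as about the same.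

Where does the step lead? The step shows a -1.5 kcal/mol reaction energy in electronic energy between the minima at the two ends of the path at ωB97M-V/def2-TZVP//B3LYP-D3(BJ)/def2-SVP in the gas phase. The same path has a -1.8 kcal/mol reaction energy in electronic energy between the minima at the two ends of the path at B3LYP-D3(BJ)/def2-SVP in the gas phase.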